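Let us start with what we can read off the board: `C[Si](C)(C)[N:5]=[N+:2]=[N-:6].Brc1ccc([C:8]#[CH:3])cc1>>C[Si](C)(C)[n:5]1[n:2][n:6][cH:3][c:8]1-c1ccc(Br)cc1`. The azide `C[Si](C)(C)[N:5]=[N+:2]=[N-:6]` carries a trimethylsilyl group on N5, and the alkyne `[CH:3]#[C:8]c1ccc(Br)cc1` carries a 4-bromophenyl ring on C8, while C3 keeps its hydrogen. Two bonds form in this step, N5-C8 and N6-C3. So the ring sits directly on an atom that gains a bond, and the silyl group sits on the nitrogen joining that atom.

Now we make one change. We replace that ring with a pentafluorophenyl ring, giving `[CH:3]#[C:8]c1c(F)c(F)c(F)c(F)c1F`, and the azide stays as it is. The group on C8 is the only thing that differs between the two members.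

Before any number, we should ask what the drawings would lead a forecaster to say. The forecaster reasoned that the filled orbital of the azide would feed the empty orbital of the alkyne. A group that lowers that empty orbital should lower the barrier. Five fluorines were expected to do this far better than one bromine. The forecaster also thought that the ring might twist and give back part of that gain, and it judged this penalty to be small beside the electronic benefit. The forecaster concluded that the pentafluorophenyl member would have the lower barrier, and it also guessed a size for the gap.

The setting, unless another is named: electronic energy, ωB97M-V/def2-TZVP//B3LYP-D3(BJ)/def2-SVP, the gas phase, with a barrier measured from the separated molecules. The blind forecast that the pentafluorophenyl member would have the lower barrier holds: the barrier in electronic energy above the separated molecules at ωB97M-V/def2-TZVP//B3LYP-D3(BJ)/def2-SVP in the gas phase for the pentafluorophenyl member, 19.6 kcal/mol, is lower than that for the 4-bromophenyl member, 20.7 kcal/mol. On the size of the gap, the blind forecast of 2.5 kcal/mol for the gap by which the pentafluorophenyl member would lie below the other, both barriers taken in electronic energy above the separated molecules at ωB97M-V/def2-TZVP//B3LYP-D3(BJ)/def2-SVP in the gas phase, came out 1.4 kcal/mol too large, which counts as a hit. In the calculation, the barrier in electronic energy above the separated molecules at ωB97M-V/def2-TZVP//B3LYP-D3(BJ)/def2-SVP in the gas phase of the 4-bromophenyl member lies 1.1 kcal/mol above that of the pentafluorophenyl member.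

Now we turn to the transition states, keeping in view the ring of five reacting atoms in each member. By bond order is meant the Wiberg bond order in the IAO basis, by charge the IAO charge, at B3LYP-D3(BJ)/def2-SVP. The transition state is early in both members. How far has N5-C8 come, at the carbon that carries the changed ring, and how far N6-C3, at the other end of the triple bond? And what of the charges on N5, N6 and C8? The two members are about the same in the share of its change in bond order that N5-C8 has made, the share of its change in bond order that N6-C3 has made, the charge on N5, the charge on N6 and the charge on C8, all at the transition state.

Now C3, the carbon that carries the hydrogen: the charge on C3 at the transition state of the pentafluorophenyl member, -0.17 e, is more positive than that at the transition state of the 4-bromophenyl member, -0.20 e.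

Where does the step end? The reaction energy in electronic energy between the separate, relaxed molecules of the two sides at ωB97M-V/def2-TZVP//B3LYP-D3(BJ)/def2-SVP in the gas phase for the 4-bromophenyl member, -66.0 kcal/mol, is higher than that for the pentafluorophenyl member, -67.1 kcal/mol.

One last pair of barriers goes on the board: the barrier in electronic energy above the separated molecules at B3LYP-D3(BJ)/def2-SVP in the gas phase for the pentafluorophenyl member, 12.7 kcal/mol, is lower than that for the 4-bromophenyl member, 14.7 kcal/mol.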